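The methyl member: `C[N:7]=[N+:3]=[N-:9].COCC[C:5]#[CH:8]>>COCC[c:5]1[n:7](C)[n:3][n:9][cH:8]1`

The ethyl member: `CC[N:7]=[N+:3]=[N-:9].COCC[C:5]#[CH:8]>>CC[n:7]1[n:3][n:9][cH:8][c:5]1CCOC`

Each of the two reactions drawn here, read from left to right, is a 1,3-dipolar cycloaddition of an azide to an alkyne.

Same in both: the alkyne partner, `[CH:8]#[C:5]CCOC`, and the three-nitrogen azide unit. The alkyne is terminal: C8 carries one hydrogen, and C5 carries a two-carbon chain ending in a methoxy group. In each azide the nitrogens are joined in the sequence N7, N3, N9; N3 has the formal plus charge, N9 has the formal minus charge, and N7 carries the alkyl group. Note to self: the bond work is identical for the methyl member and the ethyl member. N7-C5 forms and N9-C8 forms, and these two new bonds close the ring. No bond breaks as drawn. N7-N3 and N3-N9 stay on as ring bonds, and C5-C8, the triple bond of the alkyne, stays on as a ring bond too. One group differs: the methyl member has a methyl group on N7, the ethyl member an ethyl group on N7. That group sits directly on an atom that takes on a new bond. Each product is a triazole, a five-membered ring reading N7, N3, N9, C8, C5, with the alkyl group on N7, the methoxy-ending chain on C5 and a hydrogen on C8.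

The geometries come from B3LYP-D3(BJ)/def2-SVP for both kinds of energy, the harmonic frequencies from the same level; the level and the medium stay the same throughout: B3LYP-D3(BJ)/def2-SVP, in the gas phase; a barrier means, for both members, the height above the separated molecules; gaps of 1.0 kcal/mol or less are left uncalled; the free energies are for 298.15 K, each molecule taken as an ideal gas at 1 atm; from two separated molecules a barrier in free energy also counts the free motion that is lost when the two move as one at the saddle point, which the electronic energy leaves out.

In electronic energy the calculation gives 15.9 kcal/mol for the methyl member and 14.4 kcal/mol for the ethyl member: the two lie 1.5 kcal/mol apart, and the ethyl member has the lower barrier.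

The methyl member comes to a barrier of 27.5 kcal/mol in free energy, the ethyl member to one of 26.8 kcal/mol: the two lie 0.7 kcal/mol apart, too close to call.

Between electronic energy and free energy the two barriers move by +11.6 kcal/mol (the methyl member) and +12.4 kcal/mol (the ethyl member); the gap between the two, counted as the ethyl member's barrier less the methyl member's, changes from -1.5 kcal/mol to -0.7 kcal/mol, by 0.8 kcal/mol.

Among 420 counted pairs that 327 reactions of the class form, a single barrier moves by a median of 12.5 kcal/mol, the gap of a pair by a median of 0.5 kcal/mol, signs left aside; eight of ten gaps keep within 1.0 kcal/mol; the order that is called in electronic energy, in 226 pairs, stands in free energy in 165, is turned round in 3 and is too close to call in 58; this pair is among those counted.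

Should a further pair of this class come up, carry the gap over from electronic energy to free energy unchanged and allow 1.0 kcal/mol, which covers eight cases of ten; the barriers themselves move at least twice as far: 12.5 kcal/mol in the median against 0.5 kcal/mol; the 1.0 kcal/mol comes from the spread of the gaps' moves and holds nothing of the error of the harmonic treatment.

The gap of this pair moves by 0.8 kcal/mol, which lies within the 1.0 kcal/mol of eight in ten; the order of the two is called in electronic energy and too close to call in free energy.

How often such an estimate holds was counted on some computed cases of the class; for further cases it may hold less often.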